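At the reactant end of the path there are two separate molecules, and a sceptic asks first what each one actually contains. One is `Clc1ccc(/[CH:7]=[S+:4]/[O-:9])cc1`. C7 carries one hydrogen and a benzene ring with a chlorine opposite the point of attachment. C7 is doubly bonded to S4, which bears a formal positive charge, and S4 is singly bonded to O9, which bears a formal negative charge. The other molecule is `c1coc([C:3]#[CH:6])n1`. C3 and C6 share a triple bond; C6 carries one hydrogen, and C3 carries a five-membered ring holding one oxygen and one nitrogen.

The reaction as drawn is `Clc1ccc(/[CH:7]=[S+:4]/[O-:9])cc1.c1coc([C:3]#[CH:6])n1>>Clc1ccc([C@@H:7]2[S:4][O:9][CH:6]=[C:3]2c2ncco2)cc1`. As drawn, from left to right, this step is a 1,3-dipolar cycloaddition of a sulfine (a thiocarbonyl oxide) to an alkyne.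

Read the drawing line by line and take from it only what it shows. Two bonds form: C7-C3 and O9-C6. C7-S4 drops to a single bond, and C3-C6 drops to a double bond. The product has a ring of five atoms: C7, S4, O9, C6 and C3. The chlorinated benzene ring stays on C7, the other ring stays on C3, and C6 and C7 each keep their hydrogen. The drawing gives structures and nothing else; every height and every distance has to come from the calculation.

Its terms need stating: energies are given in electronic energy at B3LYP-D3(BJ)/def2-SVP in the gas phase, unless something else is named, and a barrier is counted from the complex of the two partners. For the bonds, the charges are IAO charges and the bond orders are of Wiberg's kind, in the IAO basis.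

Look at the two pairs that must join, C7 with C3 and O9 with C6. How far apart are they at the opening of the stretch in which the bonds change? At 2% of the stretch of the path in which the bonds change the electronic energy at B3LYP-D3(BJ)/def2-SVP in the gas phase is 7.0 kcal/mol above the complex of the two partners, with C7-C3 at 2.73 Å (bond order 0.04), O9-C6 at 2.37 Å (0.09).

C7 and O9 belong to one molecule, C3 and C6 to the other. Where does the transition state lie? The transition state lies at 34% of the stretch of the path in which the bonds change. How high is that saddle point? The calculation gives a barrier of 15.7 kcal/mol in electronic energy above the complex of the two partners at B3LYP-D3(BJ)/def2-SVP in the gas phase. That saddle point also carries a barrier of 24.0 kcal/mol in electronic energy above the complex of the two partners at ωB97M-V/def2-TZVP//B3LYP-D3(BJ)/def2-SVP in the gas phase.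

How far have the bond changes come at that saddle point? Judged by how far the bond changes have come at the transition state, 30% on average (under 40% early, over 60% late), the transition state is early; the per cent of the stretch says where it lies on the way, which is another measure. The path runs in one stage.

Return now to the two new bonds and test them again. What do C7-C3 and O9-C6 show once the path has passed the transition state? At 49% of the stretch of the path in which the bonds change the electronic energy at B3LYP-D3(BJ)/def2-SVP in the gas phase is 10.4 kcal/mol above the complex of the two partners, with C7-C3 at 2.30 Å (bond order 0.39), O9-C6 at 1.69 Å (0.71). The point at 49% of that stretch is not the path's end: its energy stands 68.6 kcal/mol above the minimum at the product end of the path. The step comes out with a reaction energy in electronic energy between the minima at the two ends of the path at B3LYP-D3(BJ)/def2-SVP in the gas phase that comes to -58.2 kcal/mol. A basis as small as def2-SVP describes oxidised sulfur poorly. On the same geometries the more reliable ωB97M-V/def2-TZVP gives this step a reaction energy of -50.9 kcal/mol.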